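Two bonds form when these partners join: `Br[c:4]1o[cH:8][cH:1][cH:2]1.c1csc([CH:3]=[O:7])c1>>Br[C@:4]12O[C@H:8]([CH:1]=[CH:2]1)[C@@H:3](c1cccs1)[O:7]2`. The first molecule is a furan that carries bromine next to the ring oxygen, the second a thiophene with an aldehyde group. The new bonds are C8-C3 and C4-O7, which tie the aldehyde carbon and oxygen to the two furan carbons beside the ring oxygen and close a bicyclic product. In the calculation where the path begins, the two partners lie side by side in one complex.

Bond by bond, the Wiberg order (IAO basis, at B3LYP-D3(BJ)/def2-SVP) at the reactant end of the path, then at the transition state, then at the product end: C8-C3 0.00, 0.58, 0.92; C4-O7 0.00, 0.40, 0.92; C1-C2 1.24, 1.64, 1.90; C8-C1 1.64, 1.19, 0.99; C2-C4 1.60, 1.19, 0.97; C3-O7 1.83, 1.30, 0.94.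

C8-C3 joins the unsubstituted furan carbon to the aldehyde carbon, and C4-O7 joins the brominated furan carbon to the aldehyde oxygen; at the transition state C8-C3, which forms, has gone through 63% of its change in bond order, the most among the bonds that form or break, and C4-O7, which forms, through 43%, the least. The reacting atoms make a ring of six atoms at this exo transition state.

Again reactant end, transition state, product end of the path: the labelled atoms' IAO charges, at B3LYP-D3(BJ)/def2-SVP, in e: C8 0.01, 0.03, 0.07; C1 -0.19, -0.14, -0.15; C2 -0.20, -0.17, -0.16; C4 0.07, 0.23, 0.33; C3 0.24, 0.12, 0.07; O7 -0.40, -0.48, -0.39.

C3 is the aldehyde carbon, with the thiophene ring on one side and O7 on the other; among the labelled atoms C3 has become more negative by 0.12 e on the way to the transition state, more than any other. C4 is the furan carbon that holds the bromine and sits next to the ring oxygen; the largest shift toward positive charge among the labelled atoms on the way to the transition state is C4's: 0.16 e. Of the whole shift in charge on the labelled atoms the larger part lies before the transition state. Added up over the changing bonds that end at one atom, the Wiberg orders at the reactant end of the path, at the transition state and at the product end come to: C3 (C8-C3 and C3-O7): 1.83, 1.88, 1.86, the same within 0.10 at all three; C4 (C4-O7 and C2-C4): 1.60, 1.59, 1.89, at the transition state neither lowest nor highest by as much as 0.10.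

For the exo approach of the aldehyde group to the bromofuran the calculation gives a barrier in electronic energy above the separated molecules at ωB97M-V/def2-TZVP//B3LYP-D3(BJ)/def2-SVP in the gas phase that comes to 27.1 kcal/mol.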